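In `c1coc(/[CH:4]=[CH:1]/[CH:3]=[CH2:9])c1.C1COC([CH:2]=[O:8])O1>>c1coc([C@@H:4]2[CH:1]=[CH:3][CH2:9][C@H:2](C3OCCO3)[O:8]2)c1` the bonds that have to be made are C9-C2 and C4-O8. No bond is lost outright: C2-O8 drops to a single bond, C9-C3 drops to a single bond and C1-C4 drops to a single bond, while C3-C1 rises to a double bond. C9 is the methylene end of the chain of four carbons, and C4 is its other end, which carries the furan ring. C2 is the aldehyde carbon, bonded to the dioxolane ring, and O8 is the aldehyde oxygen. The drawn product has a ring of six atoms, O8, C4, C1, C3, C9 and C2, with the furan ring on C4 and the dioxolane ring on C2. As drawn, from left to right, this step is a hetero-Diels-Alder reaction of a diene with a heterodienophile.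

The saddle point and the minima on both sides were optimised at B3LYP-D3(BJ)/def2-SVP, and at the saddle point the reacting atoms form a ring of six atoms, endo in shape. Every other level here is a single point on those structures. What happens to the barrier of this one saddle point when the energy is taken at another level? In which direction does each level shift it, and by how much? What barrier results at each, and what energy separates the two sides of the reaction? Energies are given in electronic energy at B3LYP-D3(BJ)/def2-SVP in the gas phase and a barrier is counted from the separated molecules, unless something else is named.

The shifts come before the barriers themselves, and each is counted against the level of the optimisation, with the structures left untouched. With B3LYP-D3(BJ)/def2-SVP as the reference, B3LYP/6-31G(d)//B3LYP-D3(BJ)/def2-SVP gives a barrier, counted from the separated molecules, that is 9.0 kcal/mol higher, in electronic energy in the gas phase. Another single point, on those same structures, comes next: with B3LYP-D3(BJ)/def2-SVP as the reference, PBE0-D3(BJ)/def2-SVP//B3LYP-D3(BJ)/def2-SVP gives a barrier, counted from the separated molecules, that is 1.9 kcal/mol lower, in electronic energy in the gas phase. The third single point closes the set: with B3LYP-D3(BJ)/def2-SVP as the reference, ωB97X-D/def2-TZVP//B3LYP-D3(BJ)/def2-SVP gives a barrier, counted from the separated molecules, that is 7.5 kcal/mol higher, in electronic energy in the gas phase.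

With the shifts in hand, the barriers themselves can be set down, beginning at the level of the optimisation. The step, as optimised, carries a 10.6 kcal/mol barrier above the separated molecules, in electronic energy at B3LYP-D3(BJ)/def2-SVP in the gas phase. On the same saddle point, the next single point gives a 19.6 kcal/mol barrier above the separated molecules, in electronic energy at B3LYP/6-31G(d)//B3LYP-D3(BJ)/def2-SVP in the gas phase. The entry after it is an 8.7 kcal/mol barrier above the separated molecules, in electronic energy at PBE0-D3(BJ)/def2-SVP//B3LYP-D3(BJ)/def2-SVP in the gas phase. For the last single point the calculation finds an 18.1 kcal/mol barrier above the separated molecules, in electronic energy at ωB97X-D/def2-TZVP//B3LYP-D3(BJ)/def2-SVP in the gas phase.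

The same four levels also give an energy for the whole step, taken between the two drawn sides. The drawn reaction turns two molecules into one, closing the ring through C9-C2 and C4-O8. The reference value here is a -24.4 kcal/mol reaction energy between the separate, relaxed molecules of the two sides, in electronic energy at B3LYP-D3(BJ)/def2-SVP in the gas phase. Among the single points, the sequence stays as it was, beginning with a -15.6 kcal/mol reaction energy between the separate, relaxed molecules of the two sides, in electronic energy at B3LYP/6-31G(d)//B3LYP-D3(BJ)/def2-SVP in the gas phase. Next stands a -33.2 kcal/mol reaction energy between the separate, relaxed molecules of the two sides, in electronic energy at PBE0-D3(BJ)/def2-SVP//B3LYP-D3(BJ)/def2-SVP in the gas phase. The set closes with a -24.9 kcal/mol reaction energy between the separate, relaxed molecules of the two sides, in electronic energy at ωB97X-D/def2-TZVP//B3LYP-D3(BJ)/def2-SVP in the gas phase.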